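`O[C:9](=[O:1])[c:3]1[cH:6]cc[cH:5][c:7]1-[n:4]1[c:2]2[cH:10]cc(OCCCNc3ccccn3)cc2c[cH:12]1`

Begin with the neighbours of the bond N4-C7 in this molecule: `O[C:9](=[O:1])[c:3]1[cH:6]cc[cH:5][c:7]1-[n:4]1[c:2]2[cH:10]cc(OCCCNc3ccccn3)cc2c[cH:12]1`. Around N4-C7, C2 belongs to a fused ring, C12 bears a hydrogen, C3 bears an acyl carbon and C5 bears a hydrogen. That bond joins the indole nitrogen to a benzene ring, and the carboxylic acid sits on that benzene ring, while an ether chain runs out from the far end of the indole to an aminopyridine. The neural network potential OrbMol v2 provided the energies and geometries. What kind of step are you looking at? The step is a rotation around the bond linking two aromatic rings, by way of the flat form. And what does it do to the neighbours? Going through the plane brings C2 past C5 and C12 past C3. A second flat form, C2 beside C3, was left out. Keep those neighbours in view while you read a forecast made from the drawing alone.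

The forecaster took N4 as a planar nitrogen conjugating only weakly with the aryl ring, and judged that sterics, not conjugation, would decide the geometry. On the edge of C2, the forecaster pictured H10, on the ring carbon next to C2, pressing on H5 much as in an unsubstituted biaryl, and rated the approach of C12 and H12 to the acid-bearing C3 as the more serious contact, though the outward splay of the smaller indole ring gave H12 extra room. This passage also seemed to the forecaster the easier of the possible ones, with the bulkier fused side facing the unsubstituted ortho position. The acid, in this thinking, would escape by turning C9 out of the aryl plane toward perpendicular as the rings neared coplanarity, while the bond angles at C7 and N4 opened and the rings buckled slightly. That relief, with a single true ortho substituent present, led the forecaster to a moderate barrier. For the start, the forecaster held that the ortho acid would keep the rings well twisted yet short of perpendicular, with some conjugation surviving and the acid leaning over the electron-rich indole face. The distant aminopyridine ether chain, the forecaster decided, would play no part.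

Now turn to the calculation. Counting starts at the first minimum, in gas-phase electronic energy. The climb costs a 13.5 kcal/mol barrier. The path was traced from one initial conformer. The guess of 8.0 kcal/mol for the barrier came out 5.5 kcal/mol too low. Where does the path end? The end lies at 0.7 kcal/mol against the start, which counts as level.

How does the molecule travel between those points? The twist about N4-C7 passes from about 60° in the starting form to 3° at the top of the barrier and to about 60° in the final form. For the twist at the start the guess, 60°, equals what was computed. The dihedral angle C2-N4-C7-C3 is -177° at the top of the barrier. N4-C7 stays at 1.41 Å throughout.

Now stand at the top and inspect both edges in turn. On the edge where C2 faces C5, the closest contact at the top of the barrier is H10···H5 at 1.70 Å. Where C12 passes C3, H12···C9 closes to 2.15 Å at the top of the barrier. And what does the acid group do? C9-C3 turns as well on the way. One last word on the origin of these figures. The potential imitates ωB97M-V with def2-TZVPD.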